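On the left of `Fc1cc(F)cc(-c2cc[n:2]cc2)c1.[CH2:7]1[O:8][O:3]1>>Fc1cc(F)cc(-c2cc[n+:2]([O-:8])cc2)c1.[CH2:7]=[O:3]`, N2 stands in a six-membered ring between two carbons that each carry a hydrogen, and it bears no substituent of its own. The difluorophenyl group sits on the ring carbon opposite N2, with its two fluorine atoms on the outer ring, so only hydrogen stands on the atoms next to N2. In the second molecule, O8 and O3 are bonded to each other and each to C7, a methylene carbon, which closes a three-membered ring.

What has to change between left and right? O8 leaves the three-membered ring and ends up on N2. The N2-O8 bond forms, the O8-O3 bond breaks and the O8-C7 bond breaks. O3-C7 rises to a double bond. On the right, N2 carries a positive formal charge and O8 a negative one. As drawn, from left to right, this step is an oxidation of a pyridine at nitrogen to its N-oxide by a dioxirane.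

The saddle point of this step and the minima on both sides were optimised at B3LYP-D3(BJ)/def2-SVP, and every other level here is a single point on those geometries. How high is the barrier at the geometries' own level, what do the other levels give, and how far does each stand from that value? Energies are given in electronic energy at B3LYP-D3(BJ)/def2-SVP in the gas phase and a barrier is counted from the separated molecules, unless something else is named.

The climb from the two molecules to the saddle point comes to a 10.7 kcal/mol barrier above the separated molecules, in electronic energy at B3LYP-D3(BJ)/def2-SVP in the gas phase.

What do the single points give for that climb? One of them yields a 13.8 kcal/mol barrier above the separated molecules, in electronic energy at B3LYP/def2-SVP//B3LYP-D3(BJ)/def2-SVP in the gas phase. The next, with the basis set changed, stands at a 10.7 kcal/mol barrier above the separated molecules, in electronic energy at B3LYP-D3(BJ)/6-31G(d)//B3LYP-D3(BJ)/def2-SVP in the gas phase. Another functional on that basis set brings a 24.8 kcal/mol barrier above the separated molecules, in electronic energy at M06-2X/6-31G(d)//B3LYP-D3(BJ)/def2-SVP in the gas phase. Back on the first basis set, the remaining single point arrives at a 14.5 kcal/mol barrier above the separated molecules, in electronic energy at PBE0-D3(BJ)/def2-SVP//B3LYP-D3(BJ)/def2-SVP in the gas phase.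

And the two sides of the step, set against each other? The geometries' own level gives a -34.9 kcal/mol reaction energy between the separate, relaxed molecules of the two sides, in electronic energy at B3LYP-D3(BJ)/def2-SVP in the gas phase. In the order used for the barriers, the single points then give a -34.2 kcal/mol reaction energy between the separate, relaxed molecules of the two sides, in electronic energy at B3LYP/def2-SVP//B3LYP-D3(BJ)/def2-SVP in the gas phase. Next stands a -30.4 kcal/mol reaction energy between the separate, relaxed molecules of the two sides, in electronic energy at B3LYP-D3(BJ)/6-31G(d)//B3LYP-D3(BJ)/def2-SVP in the gas phase. After it comes a -24.4 kcal/mol reaction energy between the separate, relaxed molecules of the two sides, in electronic energy at M06-2X/6-31G(d)//B3LYP-D3(BJ)/def2-SVP in the gas phase. The remaining entry is a -33.5 kcal/mol reaction energy between the separate, relaxed molecules of the two sides, in electronic energy at PBE0-D3(BJ)/def2-SVP//B3LYP-D3(BJ)/def2-SVP in the gas phase.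

How far, then, does each barrier stand from the value at the geometries' own level? Taking the levels in the same order, with B3LYP-D3(BJ)/def2-SVP as the reference, B3LYP/def2-SVP//B3LYP-D3(BJ)/def2-SVP gives a barrier, counted from the separated molecules, that is 3.1 kcal/mol higher, in electronic energy in the gas phase. For the change of basis set, from B3LYP-D3(BJ)/def2-SVP to B3LYP-D3(BJ)/6-31G(d)//B3LYP-D3(BJ)/def2-SVP the barrier, counted from the separated molecules, moves by 0.0 kcal/mol: the two values count as about the same; both barriers are in electronic energy in the gas phase. On to the next single point: with B3LYP-D3(BJ)/def2-SVP as the reference, M06-2X/6-31G(d)//B3LYP-D3(BJ)/def2-SVP gives a barrier, counted from the separated molecules, that is 14.1 kcal/mol higher, in electronic energy in the gas phase. For the remaining single point, with B3LYP-D3(BJ)/def2-SVP as the reference, PBE0-D3(BJ)/def2-SVP//B3LYP-D3(BJ)/def2-SVP gives a barrier, counted from the separated molecules, that is 3.8 kcal/mol higher, in electronic energy in the gas phase. Outside that comparison, ωB97M-V/def2-TZVP, which benchmarks usually find more accurate, gives this step a barrier of 21.4 kcal/mol and a reaction energy of -27.0 kcal/mol on the same geometries.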